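Begin with the drawing, before any energy is trusted: `CC/[CH:7]=[CH:3]/[CH+]/[CH:1]=[CH:6]/C>>CC[C@@H:7]1[C@@H:6](C)[CH+:1]C=[CH:3]1`. The atoms that have to meet are C6 and C7. C6 carries a methyl group and one hydrogen, and C7 carries an ethyl group and one hydrogen. C1 is bonded to C6 and C3 is bonded to C7, and between C1 and C3 stands an unlabelled carbon that bears the formal charge as drawn. C6-C7 forms. C6-C1 drops to a single bond. C3-C7 drops to a single bond, and the bond between C3 and the unlabelled middle carbon rises to a double bond. The product as drawn has a five-membered ring, and its formal charge stands on C1. As drawn, from left to right, this step is a 4 pi electrocyclic ring closure of a pentadienyl cation.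

What has to be settled before anyone quotes a barrier for this step? Which kind of energy is meant, where does the count begin, and does one saddle point carry one number or several? The level is ωB97M-V/def2-TZVP//B3LYP-D3(BJ)/def2-SVP in the gas phase and the energies are given in electronic energy, unless something else is named; a barrier is counted from the reactant at its lowest located minimum. The saddle point of this step carries a barrier in electronic energy above the reactant at its lowest located minimum at ωB97M-V/def2-TZVP//B3LYP-D3(BJ)/def2-SVP in the gas phase that comes to 14.8 kcal/mol.

Is that the whole answer? A sceptic asks next about the vibrations. With zero-point energy included, the step has a barrier in electronic energy with zero-point energy above the reactant at its lowest located minimum at ωB97M-V/def2-TZVP//B3LYP-D3(BJ)/def2-SVP in the gas phase that comes to 14.6 kcal/mol. The enthalpy of activation is the difference in enthalpy between the transition state and the reactant, the heat taken up on the climb at constant pressure. For this step the calculation arrives at a barrier in enthalpy above the reactant at its lowest located minimum at ωB97M-V/def2-TZVP//B3LYP-D3(BJ)/def2-SVP in the gas phase that comes to 13.9 kcal/mol. What of free energy? The step comes out with a barrier in free energy (harmonic, 1 atm) above the reactant at its lowest located minimum at ωB97M-V/def2-TZVP//B3LYP-D3(BJ)/def2-SVP in the gas phase that comes to 15.7 kcal/mol. The low modes are the next thing to question, and here the step has a barrier in free energy (low modes after Grimme, 1 atm) above the reactant at its lowest located minimum at ωB97M-V/def2-TZVP//B3LYP-D3(BJ)/def2-SVP in the gas phase that comes to 15.6 kcal/mol. Does the standard state change anything? The harmonic treatment yields a barrier in free energy (harmonic, 1 M) above the reactant at its lowest located minimum at ωB97M-V/def2-TZVP//B3LYP-D3(BJ)/def2-SVP in the gas phase that comes to 15.7 kcal/mol. With the low modes treated as before, the step has a barrier in free energy (low modes after Grimme, 1 M) above the reactant at its lowest located minimum at ωB97M-V/def2-TZVP//B3LYP-D3(BJ)/def2-SVP in the gas phase that comes to 15.6 kcal/mol. How far does the change of kind move the count? Going from electronic energy to free energy (low modes after Grimme, 1 M) at B3LYP-D3(BJ)/def2-SVP in the gas phase moves the barrier, counted from the reactant at its lowest located minimum, by 0.8 kcal/mol, which counts as about the same.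

One question remains: from where is all this counted? Every barrier so far starts at the reactant at its lowest located minimum. The path has a minimum of its own at its reactant end, and from there the step has a barrier in electronic energy above the minimum at the reactant end of the path at ωB97M-V/def2-TZVP//B3LYP-D3(BJ)/def2-SVP in the gas phase that comes to 6.4 kcal/mol.

Where does the step lead? The step shows a reaction energy in electronic energy between the minima at the two ends of the path at B3LYP-D3(BJ)/def2-SVP in the gas phase that comes to -5.6 kcal/mol. The calculation finds a reaction energy in electronic energy between the minima at the two ends of the path at ωB97M-V/def2-TZVP//B3LYP-D3(BJ)/def2-SVP in the gas phase that comes to -11.2 kcal/mol.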